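The ring of reacting atoms at the saddle point holds five atoms, and the reaction as drawn shows where each of them comes from: `[CH:6]#[N+:9][NH-:3].COC(=O)[C:1]#[C:7]C(F)(F)F>>COC(=O)[c:1]1[cH:6][n:9][nH:3][c:7]1C(F)(F)F`. Three of the five belong to the small partner on the left, a chain of C6, N9 and N3. C6 carries one hydrogen and is joined to N9 by a triple bond. N9 carries a formal plus charge. N3 carries one hydrogen and a formal minus charge, and a single bond joins it to N9. The chain thus has a carbon at one end and a nitrogen at the other, with the two charges on neighbouring nitrogens. The other two atoms are C1 and C7, the triple-bonded carbons of the alkyne `COC(=O)[C:1]#[C:7]C(F)(F)F`. C1 bears the ester group and C7 bears the trifluoromethyl group, so the two ends of the alkyne differ and the partners can join in two ways round. The product `COC(=O)[c:1]1[cH:6][n:9][nH:3][c:7]1C(F)(F)F` tells which way is drawn here. In it, C6 is bonded to C1, so the ring carbon with the hydrogen is joined to the ring carbon with the ester group. N3 is bonded to C7, so the nitrogen with the hydrogen is joined to the ring carbon with the trifluoromethyl group. Two bonds form, C6-C1 and N3-C7, and nothing breaks as drawn. C6-N9 is a triple bond on the left and a ring bond on the right, and so is C1-C7. The product is a five-membered ring with its two nitrogens side by side, and both formal charges are gone. C6 and N3 hold the same hydrogens on both sides of the arrow.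

No structure was relaxed in a solvent: each number there rests on single points at the gas-phase geometries and is set against the gas phase; energies are electronic, at B3LYP-D3(BJ)/def2-SVP, the barrier counted from the complex of the two partners; 0.5 kcal/mol or less counts as about the same. The two partners meet at C6 and C1 on one side of the ring and at N3 and C7 on the other. The calculation finds a barrier of 5.1 kcal/mol in the gas phase. The ester group on C1 and the trifluoromethyl group on C7 stay attached to the same carbons on both sides of the arrow. In the conductor-like model acetonitrile lowers the barrier by 0.7 kcal/mol and toluene lowers it by 0.4 kcal/mol: the second counts as about the same as in the gas phase. C6 ends as the ring carbon between C1 and N9. In SMD acetonitrile lowers the barrier by 0.8 kcal/mol and toluene lowers it by 0.4 kcal/mol: the second counts as about the same as in the gas phase. N3 ends as the ring nitrogen beside C7. For each solvent the two continuum models, the conductor-like one and SMD, give barriers within 0.5 kcal/mol of each other. N9 ends as the bare ring nitrogen between C6 and N3. The charges are IAO charges. The labelled atoms are C6, N9 and N3 of the small partner and C1 and C7 of the alkyne, and at them C6-C1 and N3-C7 are the new bonds, and N9-N3, C6-N9 and C1-C7 are the three that change in order. The labelled atoms bear 0.15 e less charge, whatever its sign, at the transition state than at the reactant end of the path. In every 100 steps computed alike whose labelled atoms bear over 0.10 e less charge, signs aside, at the transition state, acetonitrile in the conductor-like model lowers the barrier in 31, raises it in 33 and leaves it about the same in 36: this step belongs to the 31 with the lower barrier; in SMD acetonitrile lowers this step's barrier.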